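`CC(=O)[C:9](C)=[N+:2]=[N-:3].COC[N:4]=[CH2:7]`

Let us draw the ring on the board to begin with: in the transition state the reacting atoms C9, N2, N3, N4 and C7 form a ring of five. The reaction as drawn is `CC(=O)[C:9](C)=[N+:2]=[N-:3].COC[N:4]=[CH2:7]>>COC[N:4]1[N:3]=[N:2][C@:9](C)(C(C)=O)[CH2:7]1`. As drawn, from left to right, this step is a 1,3-dipolar cycloaddition of a diazo compound to an imine.

We read the left partner along its chain. C9 carries a methyl group and an acetyl group, and it is doubly bonded to N2. N2 is doubly bonded to N3 in turn, with the formal positive charge on N2 and the formal negative charge on N3. Now the right partner. C7 is a methylene end, doubly bonded to N4, and N4 carries the methoxymethyl group.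

Turning to the product, we walk round the ring as drawn: N4, N3, N2, C9, C7 and back to N4. Two bonds form, C9-C7 and N3-N4. C9-N2 drops to a single bond, and C7-N4 drops to a single bond. N2 and N3 are drawn doubly bonded on both sides of the arrow, and the formal charges are gone from the drawing. C9 now holds four single bonds, to N2, C7, the methyl carbon and the acetyl carbon. The carbonyl group on C9 stays out of the drawn changes. At the transition state the shape is s-trans: that carbonyl group has its oxygen on the side of its bond to C9 away from the double bond C9-N2.

Two conventions go on the board now. Energies are given in electronic energy at B3LYP-D3(BJ)/def2-SVP in the gas phase, unless something else is named, and a barrier is counted from the complex of the two partners. Also, charges are IAO charges and bond orders are Wiberg bond orders in the IAO basis. The path runs in one stage.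

We put our finger on C9 and C7, and on N3 and N4: at 26% of the stretch of the path in which the bonds change the electronic energy at B3LYP-D3(BJ)/def2-SVP in the gas phase is 19.1 kcal/mol above the complex of the two partners, with C9-C7 at 2.29 Å (bond order 0.21), N3-N4 at 2.30 Å (0.15).

Where does the transition state lie? The transition state lies at 43% of the stretch of the path in which the bonds change. How far have the bond changes come there? Judged by how far the bond changes have come at the transition state, 39% on average (under 40% early, over 60% late), the transition state is early; the per cent of the stretch says where it lies on the way, which is another measure. How high does the transition state stand? The calculation finds a barrier of 23.2 kcal/mol in electronic energy above the complex of the two partners at B3LYP-D3(BJ)/def2-SVP in the gas phase, and beside it stands a barrier of 22.9 kcal/mol in electronic energy above the complex of the two partners at ωB97M-V/def2-TZVP//B3LYP-D3(BJ)/def2-SVP in the gas phase.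

On the product side of the transition state we come back to C9-C7 and N3-N4: at 74% of the stretch of the path in which the bonds change the electronic energy at B3LYP-D3(BJ)/def2-SVP in the gas phase is 8.1 kcal/mol above the complex of the two partners, with C9-C7 at 1.67 Å (bond order 0.87), N3-N4 at 1.82 Å (0.72). The point at 74% of that stretch is not the path's end: its energy stands 20.4 kcal/mol above the minimum at the product end of the path. The step has a reaction energy of -12.3 kcal/mol in electronic energy between the minima at the two ends of the path at B3LYP-D3(BJ)/def2-SVP in the gas phase. B3LYP-D3(BJ)/def2-SVP puts this step's reaction energy too high: on the same geometries ωB97M-V/def2-TZVP gives -19.4 kcal/mol.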